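I start with what is drawn. The reactant is `C[C:3](C/[CH:8]=[CH:9]/N)=[C:5]=O`. C3 carries a methyl group and a methylene group, and it is double-bonded to C5, which is double-bonded to oxygen. The methylene group links C3 to C8. C8 is double-bonded to C9, and C9 bears the amino group. The product is `C[C:3]12C[CH:8]1[CH:9](N)[C:5]2=O`.

Which bonds must change? C3-C8 forms. C9-C5 forms. C3-C5 drops to a single bond, and C9-C8 drops to a single bond. The four reacting atoms make a four-membered ring. C3, the methylene carbon and C8 then make a three-membered ring that shares the C3-C8 edge with it. I commit to that picture and move on.

What would one expect from the structures alone? The forecaster reasoned that the pairing of the carbons lacks charge complementarity, so it expected no intermediate and a single passage. The forecaster thought that C9-C5 would go ahead of C3-C8. It reasoned that C9 and C5 could come close at the smallest cost in distortion. It reasoned that nitrogen could steady positive character near C9, while oxygen should let C5 take up electron density. Closing C3-C8 should force the methylene carbon into the small ring, and the forecaster judged that change the costliest. The forecaster held that the bicyclic product would give back little energy, so it expected a late transition state. On the same grounds the barrier should be high for this kind of ring closure.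

Now I walk the path. Two conventions come before any number. For the energies, what follows is electronic energy at B3LYP-D3(BJ)/def2-SVP in the gas phase wherever nothing else is named, with each barrier counted from the minimum at the reactant end of the path. For the bonds, by bond order is meant the Wiberg bond order in the IAO basis, by charge the IAO charge.

I look at the two carbon-carbon contacts near the start of the stretch. The calculation gives that at 23% of the stretch of the path in which the bonds change the electronic energy at B3LYP-D3(BJ)/def2-SVP in the gas phase is 21.3 kcal/mol above the minimum at the reactant end of the path, with C3-C8 at 2.22 Å (bond order 0.07), C9-C5 at 2.10 Å (0.23).

How high is the top? The calculation puts the climb at a 27.9 kcal/mol barrier in electronic energy above the minimum at the reactant end of the path at B3LYP-D3(BJ)/def2-SVP in the gas phase. A second treatment on the same geometry gives a 29.3 kcal/mol barrier in electronic energy above the minimum at the reactant end of the path at ωB97M-V/def2-TZVP//B3LYP-D3(BJ)/def2-SVP in the gas phase. On the height, the blind forecast of 34.0 kcal/mol for the barrier in electronic energy above the minimum at the reactant end of the path at B3LYP-D3(BJ)/def2-SVP in the gas phase came out 6.1 kcal/mol too high.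

Where does the top lie? On that question, the blind forecast that the transition state would be late does not hold: judged by how far the bond changes have come, the transition state is central.

Do the two new bonds change as a pair or in sequence? On the sequence, the forecast that C9-C5 would change before C3-C8 along the path holds: along the path C9-C5 changes before C3-C8. On the number of stages, the forecast that the path would run in one stage holds: along the path the bonds change in one stage.

What remains is the product end. I look at the shared edge of the two rings and at the bond next to the carbonyl group. There the calculation gives that at 99% of the stretch of the path in which the bonds change the electronic energy at B3LYP-D3(BJ)/def2-SVP in the gas phase is 15.0 kcal/mol above the minimum at the reactant end of the path, with C3-C8 at 1.67 Å (bond order 0.76), C9-C5 at 1.54 Å (0.90).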